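At the reactant end of the path stands the left side of this reaction: `C[C:3]#[N+:1][C-:10](c1ccncc1)[CH:9]=[C:8](C)[CH3:6]>>C/[CH:3]=[N:1]/[C:10](c1ccncc1)=[CH:9]\[C:8](C)=[CH2:6]`. C3 carries a methyl group and is triply bonded to N1, which bears the formal plus charge. N1 is joined to C10, which bears the formal minus charge and carries the pyridine ring and the vinyl carbon C9. C9 is double-bonded to C8, and C8 carries two methyl groups. One of these is C6, and H6 is one of its three hydrogens. The step drawn here, read from left to right, is a [1,6] shift of hydrogen from a methyl group, cis to the dipole on the far carbon of the vinyl group, to the nitrile carbon of a C-vinyl nitrile ylide, giving a 2-azatriene.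

On the right of the arrow, C3 carries the former H6 and its methyl group, and C6 is a methylene end. H6-C6 breaks and H6-C3 forms. C6-C8 rises to a double bond, C9-C10 rises to a double bond, C8-C9 drops to a single bond, and N1-C3 drops from a triple to a double bond. The chain that links C6 to C3 runs through C8, C9, C10 and N1.

Energies and bond orders come next. Unless something else is named, barriers are counted from the minimum at the reactant end of the path and given in electronic energy, in the gas phase, at B3LYP-D3(BJ)/def2-SVP. The charges are IAO charges and the bond orders are of Wiberg's kind, in the IAO basis. Along the path the bonds change in one stage.

How far is H6 from C3 and from C6 near the start of the stretch in which the bonds change? In the calculation, 5% into the stretch of the path in which the bonds change, the electronic energy at B3LYP-D3(BJ)/def2-SVP in the gas phase stands at 4.7 kcal/mol above the minimum at the reactant end of the path; H6-C3 is 2.04 Å long (bond order 0.06), H6-C6 is 1.12 Å long (0.89).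

Where does the transition state lie on the way from C6 to C3? The transition state lies at 54% of the stretch of the path in which the bonds change.

What do H6-C3 and H6-C6 look like at the transition state itself? 54% into the stretch of the path in which the bonds change, the electronic energy at B3LYP-D3(BJ)/def2-SVP in the gas phase stands at 11.2 kcal/mol above the minimum at the reactant end of the path; H6-C3 is 1.42 Å long (bond order 0.40), H6-C6 is 1.31 Å long (0.53).

How much of the change in bond order have H6-C6 and H6-C3 made at that point? The two forming and breaking bonds have made 44% of their change in bond order at the transition state, on average: by that measure (under 40% early, over 60% late) it is central; where it lies on the way, in per cent of the stretch, is another measure.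

How high is that transition state above the reactant end? The climb comes out as a barrier of 11.2 kcal/mol in electronic energy above the minimum at the reactant end of the path at B3LYP-D3(BJ)/def2-SVP in the gas phase. Beside it stands a barrier of 14.6 kcal/mol in electronic energy above the minimum at the reactant end of the path at ωB97M-V/def2-TZVP//B3LYP-D3(BJ)/def2-SVP in the gas phase.

What has become of H6-C3 and H6-C6 on the far side of the transition state? On the computed path, 75% into the stretch of the path in which the bonds change, the electronic energy at B3LYP-D3(BJ)/def2-SVP in the gas phase stands at 2.0 kcal/mol above the minimum at the reactant end of the path; H6-C3 is 1.13 Å long (bond order 0.79), H6-C6 is 1.72 Å long (0.13). The path goes on beyond the point at 75% of that stretch: the energy there is still 17.3 kcal/mol above the minimum at the product end of the path. The step carries a -15.3 kcal/mol reaction energy in electronic energy between the minima at the two ends of the path at B3LYP-D3(BJ)/def2-SVP in the gas phase.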